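Let us begin with what the forecaster has on the board: the structures and the list of bonds that change, and no number from the calculation. We write the step out:

`CC(=O)O[C@H]1C=CC=C[C@]1(COC(=O)c1ccccc1)[OH:5].CC(C)[C:1](=O)[n+:7]1ccc(N2CCCC2)cc1.CC(=O)[O-:9]>>CC(=O)O[C@H]1C=CC=C[C@]1(COC(=O)c1ccccc1)[O:5][C:1](=O)C(C)C.CC(=O)[OH:9].c1c[n:7]ccc1N1CCCC1`

In kind, the step is an acyl transfer from an acyl pyridinium ion to an alcohol, with a carboxylate taking the proton.

Let us read the drawing slowly. The substrate is a six-membered carbon ring with two ring double bonds. One ring carbon bears the acetoxy group. Its neighbour bears the benzoyloxymethyl arm and the hydroxyl group, O5 with H5. In the isobutyryl pyrrolidinopyridinium, the carbonyl carbon C1 is bonded to the ring nitrogen N7, which carries the formal positive charge. The acetate brings O9 with a formal negative charge. Four bonds change: O5-C1 forms, H5-O9 forms, C1-N7 breaks and O5-H5 breaks. On the product side, O5 carries the isobutyryl group, O9 carries the former H5, and N7 is a neutral pyridine nitrogen.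

Now we retell the forecast. The forecaster expected the reactants to be a tight ion pair in the gas phase, with the acetate against the positive pyridinium. It reasoned that the transition state would give up some of that electrostatic contact. The forecaster reasoned that the quaternary alcohol carbon and the branched isopropyl group would raise the barrier. It reasoned that the pyrrolidine would make the pyridinium less electrophilic by delocalising its charge. The forecaster argued that acetate would be a strong base in the gas phase, and that removing the proton during attack would neutralise the charge separation. The forecaster judged these two sides against each other to reach its barrier.

The forecaster pictured the transition state as the addition event, with C1 pyramidalising towards a tetrahedral arrangement. It reasoned that the pyridine would be a good leaving group once neutralised, and that C1-N7 should be clearly stretched but unbroken. It assumed that expulsion would mostly come after the attack. The forecaster expected H5 to be in flight between O5 and O9. It reasoned that the basicity of acetate would lengthen O5-H5 strongly, and that attack on C1 would need alkoxide character at O5.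

Now we turn to the calculation.

Both energies and geometries come from the neural network potential OrbMol v2. The potential imitates ωB97M-V in def2-TZVPD. Electronic energies were corrected by a small network trained on similar steps at the potential's target DFT level.

The scale is gas-phase electronic energy, from the reactant-side minimum; at the start of the path the molecules form a single complex.

We look at the overall balance of the step, which carries a -9.1 kcal/mol reaction energy between the minima at either end, where the products lie together as one complex. For the height of the saddle point we get a barrier of 16.7 kcal/mol. The blind forecast of 14.0 kcal/mol for the barrier lies 2.7 kcal/mol under the calculated value. The start is one located arrangement of the partners, in one conformer, which need not be the lowest.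

Now we go to the geometry, beginning with the two bonds that form. The product side has O5-C1 of length 1.36 Å in the path's last minimum and H5-O9 measuring 0.98 Å at the product end. The saddle point has O5-C1 of length 1.95 Å at the transition state and H5-O9 measuring 1.08 Å at the saddle point. Wiberg bond orders were computed with GFN2-xTB. In those terms we find O5-C1 with a bond order of 0.35 in the transition structure and H5-O9 with a bond order of 0.61.

The bond at the pyridine nitrogen comes next, and here we see C1-N7 with a bond order of 0.82. Its two lengths on the board are C1-N7 measuring 1.46 Å at the start of the path and C1-N7 measuring 1.54 Å in the transition state. The guess of 1.70 Å for C1-N7 is 0.16 Å longer than the calculated value.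

That leaves the bond the proton departs from, where we write down O5-H5 with a bond order of 0.21. Beside it go O5-H5 measuring 1.01 Å at the reactant end of the path and O5-H5 measuring 1.39 Å in the transition structure. The guess of 1.20 Å for O5-H5 is 0.19 Å shorter than the calculated value. Electronic energies include no zero-point energy, and a hydrogen moves in this step. The path ends with the pyridine off the carbon, and a shallow adduct in between cannot be ruled out at the reference level.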